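`C[N:4]([Cl:8])[B-:2]1([c:9]2cccnc2)OCCO1`

Let us start with what stands on the board. B2 is a boron with four neighbours and a minus sign: two ring oxygens, the nitrogen N4, and the carbon C9 of a pyridine ring. The ring nitrogen of that pyridine sits one carbon away from C9. N4 has three neighbours of its own: a methyl group, B2 and the chlorine Cl8. The two oxygens belong to a five-membered ring closed by two methylene groups.

Here is the step as drawn: `C[N:4]([Cl:8])[B-:2]1([c:9]2cccnc2)OCCO1>>C[N:4]([B:2]1OCCO1)[c:9]1cccnc1.[Cl-:8]`.

The step drawn here, read from left to right, is a shift of carbon from boron to nitrogen with loss of chloride.

Comparing the two sides, C9-N4 forms, C9-B2 breaks and N4-Cl8 breaks. One bond forms, two break, and every one of them touches C9 or N4. The methyl group stays on N4, and B2 keeps its bond to N4 and its ring. On the right, N4 carries the methyl group, B2 and C9, B2 has three neighbours, and the minus sign stands on the chloride.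

Two matters stay open for us: the height of the barrier and the place of the transition state on the way.

One agreement on the energies: unless the sentence names something else, read every energy as electronic energy at B3LYP-D3(BJ)/ma-def2-SVP (with p functions on hydrogen) in a conductor-like polarizable continuum model of tetrahydrofuran and every barrier as measured from the minimum at the reactant end of the path; the geometries were optimised in that medium too. And for the bonds, by bond order is meant the Wiberg bond order in the IAO basis, by charge the IAO charge.

We now follow the path from the reactant end, with our eyes on C9, N4 and Cl8. At these atoms, once 2% of the stretch of the path in which the bonds change lies behind, the electronic energy at B3LYP-D3(BJ)/ma-def2-SVP (with p functions on hydrogen) in a conductor-like polarizable continuum model of tetrahydrofuran has come to 4.8 kcal/mol above the minimum at the reactant end of the path; C9-N4 measures 2.46 Å (bond order 0.05), C9-B2 measures 1.65 Å (0.81), N4-Cl8 measures 2.01 Å (0.80).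

Where does the transition state lie? The transition state comes at 30% of the stretch of the path in which the bonds change.

How high is the barrier there? The calculation arrives at a barrier that comes to 12.4 kcal/mol in electronic energy above the minimum at the reactant end of the path at B3LYP-D3(BJ)/ma-def2-SVP (with p functions on hydrogen) in a conductor-like polarizable continuum model of tetrahydrofuran. Right beside it we write a barrier that comes to 22.3 kcal/mol in electronic energy above the minimum at the reactant end of the path at ωB97M-V/def2-TZVP//B3LYP-D3(BJ)/ma-def2-SVP (with p functions on hydrogen) in a conductor-like polarizable continuum model of tetrahydrofuran.

Is this transition state early or late? Early or late is judged here by the bond orders: on average the three forming and breaking bonds have come 38% of their way at the transition state (early under 40%, late over 60%), which makes it early; the place on the way, in per cent of the stretch, is a second measure.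

Set N4-Cl8 beside the other two bonds: at the transition state, C9-N4 is less advanced than N4-Cl8, and at the transition state, C9-B2 is less advanced than N4-Cl8. Along the path the bonds change in one stage.

Which lengths and bond orders do C9-N4, C9-B2 and N4-Cl8 reach on the far side of the transition state? Once 97% of the stretch of the path in which the bonds change lies behind, the electronic energy at B3LYP-D3(BJ)/ma-def2-SVP (with p functions on hydrogen) in a conductor-like polarizable continuum model of tetrahydrofuran has come to 49.7 kcal/mol below the minimum at the reactant end of the path; C9-N4 measures 1.42 Å (bond order 1.01), C9-B2 measures 2.23 Å (0.05), N4-Cl8 measures 3.14 Å (0.01).

The point at 97% of that stretch is not the path's end: its energy stands 23.6 kcal/mol above the minimum at the product end of the path. For the step as drawn, the calculation comes to a reaction energy that comes to -73.3 kcal/mol in electronic energy between the minima at the two ends of the path at B3LYP-D3(BJ)/ma-def2-SVP (with p functions on hydrogen) in a conductor-like polarizable continuum model of tetrahydrofuran. This step's reaction energy is better taken from ωB97M-V/def2-TZVP, which on the same geometries gives -64.1 kcal/mol.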